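`CC[C:4]#[N+:2][CH2-:8].Cl[C:5]#[CH:7]`

We write one change on the board, and it is the group on C5 of the alkyne. The chloro member brings `C#CCl`, the 2-pyridyl member brings `C#Cc1ccccn1`, and both meet the same partner, `CC[C:4]#[N+:2][CH2-:8]`. In that partner N2 carries the positive formal charge and C8 the negative one, while C4 bears an ethyl group.

We draw the two reactions side by side: `CC[C:4]#[N+:2][CH2-:8].Cl[C:5]#[CH:7]>>CC[C:4]1=[N:2][CH2:8][C:5](Cl)=[CH:7]1` for the chloro member and `CC[C:4]#[N+:2][CH2-:8].c1ccc([C:5]#[CH:7])nc1>>CC[C:4]1=[N:2][CH2:8][C:5](c2ccccn2)=[CH:7]1` for the 2-pyridyl member. Two bonds form, C4-C7 and C8-C5. C5 and C7, triple-bonded in the alkyne, stand joined by a double bond in the product, and so do N2 and C4, triple-bonded in the partner. Each drawn product holds a five-membered ring.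

Now let us place the change relative to the reacting atoms. The chlorine atom or the pyridyl ring sits directly on C5, an atom that gains a bond in this step. C7, at the other end of the alkyne, carries only hydrogen in both members. So the variation touches one of the two bond-forming carbons of the alkyne and leaves the partner as it was.

That leaves us with some questions for the board. What happens to the barrier when we swap the group? What do the two new bonds look like at each transition state? Where does each reaction end?

For the energies, the level is ωB97M-V/def2-TZVP//B3LYP-D3(BJ)/def2-SVP in the gas phase, the energies are given in electronic energy and a barrier is counted from the separated molecules, unless something else is named. In the calculation, from the chloro member to the 2-pyridyl member the barrier in electronic energy above the separated molecules at ωB97M-V/def2-TZVP//B3LYP-D3(BJ)/def2-SVP in the gas phase goes down by 1.8 kcal/mol, from 7.2 kcal/mol to 5.4 kcal/mol.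

Let us turn to the transition states, bond by bond. The group stands on C5. The bond to ask about now is C8-C5. In the optimised structures, C8-C5 at the transition state of the chloro member, 2.49 Å, is shorter than that bond at the transition state of the 2-pyridyl member, 2.67 Å.

The other new bond joins C7 to C4, at the far end of the alkyne from the group. Here C4-C7 at the transition state of the chloro member, 2.55 Å, is longer than that bond at the transition state of the 2-pyridyl member, 2.35 Å.

We then compare the two bonds inside each member. We find that C4-C7 at the transition state of the chloro member, 2.55 Å, is longer than C8-C5, 2.49 Å, and C4-C7 at the transition state of the 2-pyridyl member, 2.35 Å, is shorter than C8-C5, 2.67 Å.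

Next we want to go from distances to bonding, and for that the bond orders are of Wiberg's kind, in the IAO basis, at B3LYP-D3(BJ)/def2-SVP. How far have the two new bonds come? The mean share of their change in bond order that the two forming bonds have made at the transition state of the chloro member, 17%, and that at the transition state of the 2-pyridyl member, 17%, are about the same. Placed along the path, the transition state is early in both members. Taking the chloro member bond by bond, at the transition state of the chloro member, C8-C5 and C4-C7 are about equally far along.

How evenly do the two bonds change in each member? Computed for the pair, the synchronicity at the transition state of the chloro member, 0.91, is larger than that at the transition state of the 2-pyridyl member, 0.78.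

And where does each step end, once the ring is closed? On that end of the path, the reaction energy in electronic energy between the separate, relaxed molecules of the two sides at ωB97M-V/def2-TZVP//B3LYP-D3(BJ)/def2-SVP in the gas phase for the chloro member, -104.6 kcal/mol, is lower than that for the 2-pyridyl member, -100.7 kcal/mol.

We can also take a second look at the two barriers, from the energies of the geometry optimisation: the barrier in electronic energy above the separated molecules at B3LYP-D3(BJ)/def2-SVP in the gas phase for the chloro member, 4.9 kcal/mol, is higher than that for the 2-pyridyl member, 1.7 kcal/mol.

Does the C4-C7 distance at the transition state go along with the barrier in this pair?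

In this pair the lower barrier in electronic energy above the separated molecules at ωB97M-V/def2-TZVP//B3LYP-D3(BJ)/def2-SVP in the gas phase goes with the shorter C4-C7 distance at the transition state.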